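Student: How high is the barrier of `C=C/[CH:7]=[N+:1](\C)[CH2-:4].C1CC1[C:9]#[CH:6]>>C=C[C@@H:7]1[N:1](C)[CH2:4][C:9](C2CC2)=[CH:6]1`, and what does its transition state look like?

Tutor: The forecaster reasoned at first sight that the bare methylene carbon C4 would be the most nucleophilic carbon on offer. Let us set that beside the structures, and then we can follow the rest of its thinking.

The step drawn here, read from left to right, is a 1,3-dipolar cycloaddition of an azomethine ylide to an alkyne. Partner A is `C=C/[CH:7]=[N+:1](/[CH2-:4])C`, which bears N1, C4 and C7, and partner B is `[CH:6]#[C:9]C1CC1`, which bears C6 and C9. Two bonds form, C7-C6 and C4-C9, and they close a five-membered ring of N1, C4, C9, C6 and C7. C7 carries the vinyl group and N1 carries the methyl group. C9 bears the cyclopropyl ring, and C6 is the terminal alkyne carbon with its hydrogen.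

Now back to the forecaster, beginning with the height of the barrier. It reasoned that the ylide would be a high-lying dipole and that the alkyne would be a reasonable acceptor. It reasoned too that the vinyl group on C7 would delocalize the ylide and would add a little to the barrier. The forecaster concluded that these influences would fix its estimate of the barrier.

Next it turned to the two forming bonds. The forecaster argued that the cyclopropyl group would make C9 the slightly more electrophilic alkyne carbon. It expected C4-C9 to be the shorter forming bond at the transition state, with its nucleophilic methylene carbon on one side and C9 on the other. It expected the delocalized carbon C7 to leave C7-C6 the longer one.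

Last came the position of the transition state. The forecaster reasoned that ring formation from a zwitterionic dipole would be strongly exothermic. It concluded that the forming bonds would stay long beside final single bonds and that the transition state would be early.

Now we can open the calculation, and geometry is the natural place to start. The saddle point has a single imaginary frequency of 332i cm-1. Along the path the bonds change in one stage.

Take the bond at the vinyl-bearing carbon. The optimised structure has a C7-C6 distance of 2.44 Å at the transition state. The forecast of 2.40 Å for C7-C6 was 0.04 Å too short, which counts as a hit.

Then comes the bond at the methylene end, with a C4-C9 distance of 2.40 Å. The forecast of 2.22 Å for C4-C9 was 0.18 Å too short. C4-C9 at the transition state, 2.40 Å, is shorter than C7-C6, 2.44 Å. In the finished ring the calculation has a C7-C6 distance of 1.51 Å at the product end of the path and a C4-C9 distance of 1.51 Å.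

Distances tell only part of the story, so let us also count electrons shared between atoms. The bond orders are of Wiberg's kind, in the IAO basis and the charges are IAO charges, at B3LYP-D3(BJ)/def2-SVP. The bonds of the old framework stand at a bond order of 1.27 for C7-N1 at the transition state, a bond order of 1.33 for N1-C4 and a bond order of 2.59 for C6-C9. The new bonds show a bond order of 0.21 for C7-C6 and a bond order of 0.23 for C4-C9. C7-C6 has covered 20% of the way to its product bond order, and C4-C9 has covered 23% of the way to its product bond order. On average the two forming bonds stand at 22% of their change in bond order. The blind forecast that the transition state would be early holds: this is an early transition state. At the transition state, C4-C9 and C7-C6 are about equally far along, with a synchronicity of 0.95 at the transition state.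

What about the flow of charge between the molecules? The frontier orbitals of the two partners include the HOMO of partner A at -4.2 eV at B3LYP-D3(BJ)/def2-SVP and the LUMO of partner B at 0.9 eV at B3LYP-D3(BJ)/def2-SVP. The gap from the HOMO of partner A to the LUMO of partner B at B3LYP-D3(BJ)/def2-SVP, 5.1 eV, is smaller than the gap from the HOMO of partner B to the LUMO of partner A at B3LYP-D3(BJ)/def2-SVP, 6.0 eV. At the saddle point, partner A has given up 0.12 e of charge at the transition state, and partner B has taken up 0.12 e of charge at the transition state.

That leaves the energies, which answer your first question. The setting, unless another is named: electronic energy, ωB97M-V/def2-TZVP//B3LYP-D3(BJ)/def2-SVP, the gas phase, with a barrier measured from the separated molecules. Bending the two molecules into their transition-state shapes has a price: the electronic distortion energy of partner A at B3LYP-D3(BJ)/def2-SVP in the gas phase, 6.0 kcal/mol, is smaller than that of partner B, 7.1 kcal/mol. Against that price stands an electronic interaction energy of -13.3 kcal/mol between the two distorted partners at the transition state at B3LYP-D3(BJ)/def2-SVP in the gas phase. For the whole step the calculation has a reaction energy that comes to -82.8 kcal/mol in electronic energy between the separate, relaxed molecules of the two sides at ωB97M-V/def2-TZVP//B3LYP-D3(BJ)/def2-SVP in the gas phase. The climb from the complex comes out as a barrier of 6.1 kcal/mol in electronic energy above the complex of the two partners at ωB97M-V/def2-TZVP//B3LYP-D3(BJ)/def2-SVP in the gas phase. From the separated partners there is a barrier of 1.4 kcal/mol in electronic energy above the separated molecules at ωB97M-V/def2-TZVP//B3LYP-D3(BJ)/def2-SVP in the gas phase. The blind forecast of 13.0 kcal/mol for the barrier in electronic energy above the separated molecules at ωB97M-V/def2-TZVP//B3LYP-D3(BJ)/def2-SVP in the gas phase was 11.6 kcal/mol too high.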